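Two structures, one arrow: `CCC/[C:4]([C:5](C(F)(F)F)=[O:3])=[C:8](\C)[O:9][C:7](C)=O>>CCC/[C:4](=[C:5](\C(F)(F)F)[O:3][C:7](C)=O)[C:8](C)=[O:9]`.

The forecaster thought of an acetyl group walking from one oxygen to the other. I check that against the drawing. C7 is the acetyl carbon. On the left it is bonded to O9, and O9 sits on C8. On the right it is bonded to O3, and O3 sits on C5. C4 stands between C5 and C8 and carries the propyl chain. C5 carries the trifluoromethyl group. C8 carries a methyl group. The acetyl methyl group and the acetyl carbonyl oxygen travel with C7. On the left the free carbonyl is O3 on C5. On the right the free carbonyl is O9 on C8. I commit to that reading.

Now the bookkeeping. O3-C7 forms and O9-C7 breaks. That is one bond made and one lost. The chain between the two oxygens has to answer. C8-O9 rises to a double bond. O3-C5 drops to a single bond. C5-C4 rises to a double bond. C4-C8 drops to a single bond.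

The step drawn here, read from left to right, is a 1,5-shift of an acyl group between the two oxygens of an enol ester of a 1,3-dicarbonyl compound.

Next comes the forecast, before anything computed. The forecaster pictured C7 bridging O9 and O3 at the saddle point. It reasoned that both carbon-oxygen bonds to C7 would be partial there. The forecaster argued that the ester carbon would be electrophilic and O3 only modestly nucleophilic. The forecaster concluded that the barrier would be hard to cross, though passable. The trifluoromethyl group on C5 should make that carbonyl a poor donor toward C7. The forecaster inferred that O3 would approach slowly. The forecaster reasoned that the saddle point would sit toward the reactant side. The breaking bond O9-C7 should be stretched but still comparatively short. The forming bond O3-C7 should be the longer of the two. The forecaster concluded that the transition state would be early.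

I turn to the computed structures. The calculation locates a saddle point with a single imaginary frequency of 381i cm-1. I want to know what moves in that mode. Of the stretching of the two forming and breaking bonds in the imaginary mode, O3-C7 makes up 49%. Of the stretching of the two forming and breaking bonds in the imaginary mode, O9-C7 makes up 51%.

Now the bonds at C7, one at a time. I start with the forming bond. The product side gives me the reference: the optimised structure has an O3-C7 distance of 1.39 Å at the product end of the path. At the saddle point I read an O3-C7 distance of 1.75 Å at the transition state. The forecast of 2.05 Å for O3-C7 came out 0.30 Å too long.

On to the breaking bond. Its reference lies on the other side of the path, with an O9-C7 distance of 1.38 Å at the reactant end of the path. The saddle point has an O9-C7 distance of 1.75 Å at the transition state. The forecast of 1.85 Å for O9-C7 came out 0.10 Å too long, which counts as a hit.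

Lengths are settled. Next I want bond orders. By bond order is meant the Wiberg bond order in the IAO basis, by charge the IAO charge, at B3LYP-D3(BJ)/def2-SVP. At C7 the saddle point shows O3-C7 with a bond order of 0.45 at the transition state and O9-C7 with a bond order of 0.46. Along the carbon chain I find C5-C4 with a bond order of 1.39 and C4-C8 with a bond order of 1.28. The two carbon-oxygen bonds of the chain stand at C8-O9 with a bond order of 1.44 and O3-C5 with a bond order of 1.39. I also look at the leaving oxygen. O9 carries -0.33 e on O9 at the reactant end of the path, then -0.37 e on O9 at the transition state.

How far have the bonds come? O3-C7 has made 46% of its change in bond order. O9-C7 has made 55% of its change in bond order. The two forming and breaking bonds have made 50% of their change in bond order on average, with a synchronicity of 0.91 at the transition state. The blind forecast that the transition state would be early does not hold: this is a central transition state.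

That leaves the energies. Energies are given in electronic energy at PBE0-D3(BJ)/def2-TZVP//B3LYP-D3(BJ)/def2-SVP in the gas phase, unless something else is named, and a barrier is counted from the reactant at its lowest located minimum. I take the two ends of the step before the climb. The calculation assigns the step a 0.1 kcal/mol reaction energy in electronic energy between the separate, relaxed molecules of the two sides at PBE0-D3(BJ)/def2-TZVP//B3LYP-D3(BJ)/def2-SVP in the gas phase.

Does a surrounding medium touch the climb? I try a polar one and then a nonpolar one. Going from the gas phase to the SMD (solvation model based on density) continuum model of acetonitrile at B3LYP-D3(BJ)/def2-SVP, in electronic energy, moves the barrier, counted from the reactant at its lowest located minimum, by 0.3 kcal/mol, which counts as about the same. Going from the gas phase to the SMD (solvation model based on density) continuum model of toluene at B3LYP-D3(BJ)/def2-SVP, in electronic energy, moves the barrier, counted from the reactant at its lowest located minimum, by 0.3 kcal/mol, which counts as about the same.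

Now the height itself, across the methods. On the geometries optimised at B3LYP-D3(BJ)/def2-SVP, the saddle point's and those of the minima on both sides, the barrier in electronic energy above the reactant at its lowest located minimum in the gas phase comes to 13.3 kcal/mol at B3LYP-D3(BJ)/def2-SVP, 12.9 kcal/mol at B3LYP-D3(BJ)/6-31G(d), 15.7 kcal/mol at ωB97M-V/def2-TZVP, 16.1 kcal/mol at ωB97X-D/def2-SVP and 13.2 kcal/mol at PBE0-D3(BJ)/def2-TZVP. The blind forecast of 29.0 kcal/mol for the barrier in electronic energy above the reactant at its lowest located minimum at PBE0-D3(BJ)/def2-TZVP//B3LYP-D3(BJ)/def2-SVP in the gas phase came out 15.8 kcal/mol too high.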